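`CO[B:4](OC)[C@H:6]1[CH:2]=[CH:5][CH:8]=[C:7]1c1cccnc1`

A boron atom carrying two methoxy groups sits on C6 of a five-membered carbon ring, and a pyridine ring sits on C7, the ring atom next to C6, in the reaction `CO[B:4](OC)[C@H:6]1[CH:2]=[CH:5][CH:8]=[C:7]1c1cccnc1>>CO[B:4](OC)[C:7]1(c2cccnc2)[CH:6]=[CH:2][CH:5]=[CH:8]1`. As drawn, from left to right, this step is a [1,5]-sigmatropic shift of a boryl group around a cyclopentadiene ring. In the reactant, C6 is the one saturated carbon of the ring: its four bonds go to B4, a hydrogen atom, C2 and C7. C7 is an alkene carbon, double-bonded to C8; it carries no hydrogen atom and bears the pyridine ring through the carbon next but one to the pyridine nitrogen. C2, C5 and C8 each carry one hydrogen atom, and C2 is double-bonded to C5. B4 is three-coordinate, bound to two oxygen atoms and to C6, and it has no formal charge. B4-C6 breaks and B4-C7 forms. C6-C2 rises to a double bond and C8-C5 rises to a double bond, while C7-C8 drops to a single bond and C5-C2 drops to a single bond. In the product `CO[B:4](OC)[C:7]1(c2cccnc2)[CH:6]=[CH:2][CH:5]=[CH:8]1`, C7 is the saturated ring carbon, bearing both the boron group and the pyridine ring, and C6 is an alkene carbon with its one hydrogen atom. Electronic energies in the gas phase, barriers from the reactant at its lowest located minimum; both levels on geometries from B3LYP-D3(BJ)/def2-SVP. This step's barrier is 19.8 kcal/mol at B3LYP/def2-SVP and 19.6 kcal/mol at B3LYP-D3(BJ)/def2-SVP: it moves by -0.2 kcal/mol. In its class 92 steps are computed alike, median move +0.1 kcal/mol; eight of ten are found in the span from -0.9 kcal/mol to +0.8 kcal/mol: this step lies inside that span. The class's median move is small, +0.1 kcal/mol, so it is the allowance that counts; for a next step computed alike, put the B3LYP-D3(BJ)/def2-SVP barrier at the B3LYP/def2-SVP barrier plus the class's median, allowance 1.0 kcal/mol: no fewer than eight of ten counted steps lay within the allowance. Left as it stands, this step's 19.8 kcal/mol at B3LYP/def2-SVP lies 0.2 kcal/mol from its barrier at B3LYP-D3(BJ)/def2-SVP; once the median is added the distance is 0.3 kcal/mol (the sum: 19.9 kcal/mol): within the allowance; for this one step adding the median widens the miss. This step belongs to the 92 steps counted.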